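In the reaction as drawn, `[N-:2]=[N+:7]=[O:4].C[C:1](C)=[CH:6]C1OCCO1>>C[C:1]1(C)[O:4][N:7]=[N:2][C@H:6]1C1OCCO1`, two methyl groups sit on C1 of the alkene, while C6 bears one hydrogen and a dioxolane ring. The step drawn here, read from left to right, is a 1,3-dipolar cycloaddition of nitrous oxide to an alkene. Nitrous oxide is an unbranched chain of three atoms, N2, N7 and O4, drawn with two adjacent double bonds, a formal negative charge on the terminal N2 and a formal positive charge on the central N7. In the alkene, the dioxolane ring is attached to C6 through its acetal carbon, which carries both ring oxygens. Two bonds form: O4-C1 joins the oxygen end of nitrous oxide to the carbon with the two methyl groups, and N2-C6 joins the nitrogen end to the carbon with the dioxolane ring. C1-C6 drops to a single bond, and O4-N7 drops to a single bond. The new ring runs through C1, O4, N7, N2 and C6, and the product carries no formal charges. C6 is a stereocentre in the product, drawn with a single configuration. One level serves throughout, B3LYP-D3(BJ)/def2-SVP, and the energies are electronic; a solvent model enters by single points alone, on the geometries optimised in the gas phase; each barrier stands above the separated molecules. This step has a barrier of 20.3 kcal/mol in a conductor-like polarizable continuum model of acetonitrile and one of 19.0 kcal/mol in the SMD (solvation model based on density) continuum model of acetonitrile: a change of -1.3 kcal/mol. Taking the 284 counted steps of the class together, the median of the shifts is -1.5 kcal/mol, and -1.9 kcal/mol to -1.2 kcal/mol is the span of eight in ten; this step is one of the counted; it lies within that span. If a further step of this class is in question, take 1.5 kcal/mol off the value in the conductor-like model of acetonitrile, and the result estimates that step's barrier in the SMD model of acetonitrile; the margin on that is 0.4 kcal/mol, the farthest that the span runs from its median; the margin tells how well the one model's barrier can stand in for the other's, nothing on either model's accuracy. Taking this step as the case, 20.3 kcal/mol less 1.5 kcal/mol is 18.8 kcal/mol; the calculation in the SMD model of acetonitrile gives 19.0 kcal/mol; the gap, 0.2 kcal/mol, lies inside the margin; with nothing taken off the gap would be 1.3 kcal/mol.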